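`Cl[C:6]([CH:8]=[CH2:5])=[CH2:9].CC(=O)/[CH:2]=[CH:7]/Cl`

Two carbon-carbon bonds have to be made: C5-C7 forms, and C9-C2 forms. No bond is broken outright. The four-carbon unit C5, C8, C6, C9 belongs to `Cl[C:6]([CH:8]=[CH2:5])=[CH2:9]`, in which C6 bears a chlorine atom and both C5 and C9 are methylene ends. The two-carbon unit C2, C7 belongs to `CC(=O)/[CH:2]=[CH:7]/Cl`, in which C2 bears the acetyl group and C7 bears a chlorine atom. Within the four-carbon unit, C5-C8 drops to a single bond, C6-C9 drops to a single bond, and C8-C6 rises to a double bond. In the other partner, C7-C2 drops to a single bond. The product `CC(=O)[C@@H:2]1[CH2:9][C:6](Cl)=[CH:8][CH2:5][C@H:7]1Cl` is a six-membered carbocycle that keeps one double bond, with the acetyl group and a chlorine atom on neighbouring ring carbons.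

At the saddle point the reacting atoms form a ring of six atoms, the arrangement is exo, and the four-carbon unit is s-cis. The saddle point and the minima on both sides were optimised at B3LYP-D3(BJ)/def2-SVP in the gas phase; each further level enters as a single point on those geometries. Two questions are open. How high is the barrier? By how much does the number differ when another level is applied to the same set of structures?

A convention is needed here: unless something else is named, an energy here is an electronic energy at B3LYP-D3(BJ)/def2-SVP in the gas phase, and a barrier is counted from the separated molecules. For the geometry's own level the calculation finds a barrier in electronic energy above the separated molecules at B3LYP-D3(BJ)/def2-SVP in the gas phase that comes to 11.9 kcal/mol. The accompanying energy balance is a -48.0 kcal/mol reaction energy in electronic energy between the separate, relaxed molecules of the two sides at B3LYP-D3(BJ)/def2-SVP in the gas phase.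

The next level in line keeps the name of the method and changes the basis set. The computed result is a barrier in electronic energy above the separated molecules at B3LYP-D3(BJ)/def2-TZVP//B3LYP-D3(BJ)/def2-SVP in the gas phase that comes to 15.2 kcal/mol. As for the shift, set against B3LYP-D3(BJ)/def2-SVP, B3LYP-D3(BJ)/def2-TZVP//B3LYP-D3(BJ)/def2-SVP raises the barrier, counted from the separated molecules, by 3.3 kcal/mol, both in electronic energy in the gas phase. The two sides of the equation are then separated by a -40.2 kcal/mol reaction energy in electronic energy between the separate, relaxed molecules of the two sides at B3LYP-D3(BJ)/def2-TZVP//B3LYP-D3(BJ)/def2-SVP in the gas phase.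

Another method name with that same basis set comes next. The single points yield a barrier in electronic energy above the separated molecules at M06-2X/def2-TZVP//B3LYP-D3(BJ)/def2-SVP in the gas phase that comes to 17.6 kcal/mol. In terms of the difference, set against B3LYP-D3(BJ)/def2-SVP, M06-2X/def2-TZVP//B3LYP-D3(BJ)/def2-SVP raises the barrier, counted from the separated molecules, by 5.6 kcal/mol, both in electronic energy in the gas phase. For the overall change this level gives a -47.0 kcal/mol reaction energy in electronic energy between the separate, relaxed molecules of the two sides at M06-2X/def2-TZVP//B3LYP-D3(BJ)/def2-SVP in the gas phase.

The remaining level returns to the basis set of the geometry under a third method name. What does it give for the two quantities? The energy balance comes out as a -55.2 kcal/mol reaction energy in electronic energy between the separate, relaxed molecules of the two sides at ωB97X-D/def2-SVP//B3LYP-D3(BJ)/def2-SVP in the gas phase. For the climb to the saddle point the calculation has a barrier in electronic energy above the separated molecules at ωB97X-D/def2-SVP//B3LYP-D3(BJ)/def2-SVP in the gas phase that comes to 16.5 kcal/mol. Set against B3LYP-D3(BJ)/def2-SVP, ωB97X-D/def2-SVP//B3LYP-D3(BJ)/def2-SVP raises the barrier, counted from the separated molecules, by 4.6 kcal/mol, both in electronic energy in the gas phase.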